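`C[Se@@:8](=[O:6])[C@H:9]1CCC[CH2:7]1`

H7-O6 has to be made, and H7-C7 and C9-Se8 have to be broken: you can read all three off the labels in `C[Se@@:8](=[O:6])[C@H:9]1CCC[CH2:7]1>>C[Se:8][OH:6].C1C[CH:9]=[CH:7]C1`. The step drawn here, read from left to right, is a selenoxide syn elimination.

What do you have on the left? One molecule, so take it apart by eye. The selenium atom Se8 carries three partners: a methyl group, the oxygen O6 through a drawn double bond, and the ring carbon C9. Its configuration is drawn as a defined one. No formal charge is drawn on any atom. The ring itself is saturated and holds five carbon atoms.

Where do the labelled carbons stand? C9 is bound to Se8, to one hydrogen and to two ring carbons, and one of those two is C7. C7 is therefore the direct neighbour of C9, and it carries two hydrogens, H7 and one other. The other three ring carbons are methylene groups, and no bond of theirs changes.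

How are O6 and H7 connected in the reactant? Trace it: O6 to Se8, Se8 to C9, C9 to C7, C7 to H7. No bond joins O6 to H7 directly.

What changes along that path? H7-C7 breaks and H7-O6 forms, so H7 passes from carbon to oxygen. C9-Se8 breaks, so the selenium leaves the ring. C7-C9 rises to a double bond.

Two molecules stand on the right. One is cyclopentene, with its new double bond between C7 and C9, each of which now bears one hydrogen. In the other, Se8 bears its methyl group and a single bond to O6, and O6 now bears the former H7.

On geometries from B3LYP-D3(BJ)/def2-SVP throughout: electronic energies in the gas phase, with barriers from the reactant at its lowest located minimum. +0.9 kcal/mol: by so much this step's barrier moves from M06-2X/def2-TZVP, 23.6 kcal/mol, to ωB97M-V/def2-TZVP, 24.5 kcal/mol. Eight of ten of the 35 steps of its class computed alike show a move between +0.4 kcal/mol and +1.1 kcal/mol, with a median of +0.9 kcal/mol: this step lies inside that span. What to allow for on a next step of this class computed alike: 0.5 kcal/mol around the barrier at M06-2X/def2-TZVP with the class's median added, as in eight of ten or more of these steps. For this step the sum is 24.5 kcal/mol and the barrier at ωB97M-V/def2-TZVP 24.5 kcal/mol: 0.0 kcal/mol apart, within the allowance; without the median added the miss is 0.9 kcal/mol; this step is itself among the 35 steps counted.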